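The step is drawn as `[Pd+:4](<-[P:2](C(C)C)(C(C)C)C(C)C)(<-[OH:1][B-:3]([c:5]1ccc(F)cc1)(O)O)[c:6]1c2N=C(CN(c3ccc(cc3)C(OC)=O)C)CNc2cc(n1)N>>[Pd:4](<-[OH:1][B:3](O)O)([c:6]1nc(N)cc2c1N=C(CN2)CN(c1ccc(cc1)C(OC)=O)C)([c:5]1ccc(cc1)F)<-[P:2](C(C)C)(C(C)C)C(C)C`. Reading from the fluorine end of the start, a six-membered aromatic ring carries fluorine opposite C5, and C5 is bonded to B3, a boron drawn with a negative charge. B3 also holds two hydroxyl groups and O1, and O1 gives its electrons to Pd4, a palladium drawn with a positive charge. The phosphine is triisopropylphosphine, bound through P2. The remaining bond from Pd4 runs to C6, a carbon of a pyridine ring fused to a second six-membered ring, and this pair carries an amino group and a side arm ending in an aryl methyl ester. The step is the transmetalation of an aryl boronate to palladium. Pd4-C5 forms and C5-B3 breaks. Behind structures and energies stands a neural network potential, OrbMol v2. C5 already touches Pd4 at the start, though the drawing shows no bond between the two.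

The forecaster saw a cationic palladium held to an anionic borate through the bridging oxygen, an internal ion pair in which the aryl carbon already sat in the open site opposite the bulky phosphine, and judged that most of the organisational cost had been paid. What remained, in its reading, was a four-membered shift, with the carbon sliding from boron to palladium while boron relaxed from tetrahedral to planar. It took the carbon-boron bond of the borate to be weak and electron-rich, the fluorine to reduce the aryl's nucleophilicity only slightly, and the electrophilic metal to draw that bond away easily, which pointed to a modest barrier. It placed the saddle point early to central, with the ipso carbon bridging the two centres, almost bonded to palladium yet short of the final bond, and with the bond to boron stretched. Neutralising the charge separation and making a strong metal-aryl bond counted heavily for the step in the gas phase. Against this it set a crowded diaryl palladium product in which neutral boric acid held on only weakly through the oxygen, opposite the strongly donating aryl at C6. On balance it foresaw a clearly exothermic step.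

The potential approximates ωB97M-V in def2-TZVPD. Pd4-C5 is 2.32 Å before the step, 2.15 Å at the transition state and 2.04 Å after the step, and C5-B3 is 1.66 Å before the step and 2.04 Å at the transition state. For the forming bond at the saddle point the guess came to 2.25 Å, 0.10 Å too long, and the guess for the breaking bond at the transition state, 1.85 Å, proved 0.19 Å too short. Pd4-O1 goes from 2.15 Å before the step to 2.17 Å in the transition structure, while B3-O1 stands at 1.47 Å at the transition state, against 1.55 Å before the step and 1.40 Å after the step. The total of the angles between the oxygens at B3 is 329° before the step, 343° at the saddle and 360° after the step. At the saddle point the four atoms on Pd4 pair off, C5 across from P2 and O1 across from C6. The angle C6-Pd4-O1 runs from 171° before the step to 168° at the transition state and to 170° after the step, and the angle C6-Pd4-C5 is 102° before the step, 87° in the transition structure and 82° after the step. Gas-phase electronic energy is meant, counted from the first minimum, unless said otherwise. The step requires a climb of 12.5 kcal/mol in electronic energy to the saddle point, and its free energy profile carries a free energy barrier of 12.4 kcal/mol at 298 K (Grimme's treatment of low modes). The barrier comes from a single starting conformer. On the barrier in electronic energy the forecaster gave 9.0 kcal/mol, which is 3.5 kcal/mol too low. The end lies 1.0 kcal/mol above the start in electronic energy, and in free energy at 298 K, the end minus the start is 0.6 kcal/mol. The end faces a return barrier of 11.5 kcal/mol in electronic energy. The guess for the end minus the start in electronic energy, -16.0 kcal/mol, turned out 17.0 kcal/mol too low. This is a single step of the cycle, from a complex treated as formed.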